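`Fc1ccccc1[C:7]#[N+:2][S-:8].c1cc([C:9]#[CH:4])co1`

Each reactant in this case carries a ring beside its reacting atoms. In one reactant a benzene ring carries fluorine and, on the neighbouring ring carbon, C7. C7 is triply bonded to N2, and N2 is bonded to a terminal sulfur, S8. As drawn, N2 bears a formal positive charge and S8 a formal negative charge, the nitrile sulfide arrangement. In the other reactant a furan ring carries a terminal alkyne. C9 stands on a ring carbon that is separated from the ring oxygen by one other ring carbon, and C4, at the other end of the triple bond, carries one hydrogen. The reaction as drawn is `Fc1ccccc1[C:7]#[N+:2][S-:8].c1cc([C:9]#[CH:4])co1>>Fc1ccccc1-[c:7]1[n:2][s:8][cH:4][c:9]1-c1ccoc1`.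

The right-hand side is an isothiazole, a five-membered ring of C7, N2, S8, C4 and C9. Two bonds form to close it, C7-C9 and S8-C4. The carbon end of the nitrile sulfide meets the alkyne carbon that bears the furan ring, and the sulfur end meets the alkyne carbon that bears hydrogen. So the fluorophenyl ring on C7 and the furan ring on C9 stand on directly bonded ring carbons of the product. N2 stays bonded to S8, and C4 keeps its hydrogen and is bonded to S8 and C9. The product holds every atom of the two reactants, so nothing leaves in this step. These connections are what the drawings fix; they carry no energy. How high is the saddle point through which C7-C9 and S8-C4 form?

Each number in a solvent rests on single points at the gas-phase geometries, in electronic energy at B3LYP-D3(BJ)/def2-SVP, and is set against the gas phase; the barrier is counted from the complex of the two partners; up to 0.5 kcal/mol counts as about the same. The calculation gives a barrier of 15.5 kcal/mol in the gas phase for this step. In acetonitrile the conductor-like model raises the barrier by 1.2 kcal/mol and SMD raises it by 1.4 kcal/mol. C4 is the one reacting carbon that carries hydrogen. In toluene the conductor-like model raises the barrier by 0.6 kcal/mol and SMD raises it by 1.1 kcal/mol. Acetonitrile leaves the barrier 0.6 kcal/mol above where toluene leaves it, both in the conductor-like model. The fluorine and the furan oxygen stay outside the new ring as drawn. The charges are IAO charges. The labelled atoms are C7, N2 and S8 of the nitrile sulfide and C9 and C4 of the alkyne; at them C7-C9 and S8-C4 form, and C7-N2 and C9-C4, drawn as triple bonds in the reactants, stand as ring bonds in the product. At the transition state the labelled atoms bear about as much charge, signs aside, as at the reactant end of the path. Of every 100 steps computed alike whose labelled atoms bear about as much charge, signs aside, at the transition state, acetonitrile in the conductor-like model lowers the barrier in 46, leaves it about the same in 36 and raises it in 18: this step is one of the 18 with the higher barrier; in SMD acetonitrile raises this step's barrier.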